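The reaction is `N#C[C:9]#[N+:5][O-:3].CC(=O)O[CH:8]=[C:7](C)C>>CC(=O)O[C@H:8]1[O:3][N:5]=[C:9](C#N)[C:7]1(C)C`. In `N#C[C:9]#[N+:5][O-:3]` the carbon C9 bears a cyano group and is bonded to N5, which carries the formal positive charge; O3, with the formal negative charge, ends the chain. In `CC(=O)O[CH:8]=[C:7](C)C` the carbon C8 bears the acetoxy group and one hydrogen, and C7 bears two methyl groups. Two bonds form, C9-C7 and O3-C8, and the reacting atoms make a ring of five atoms at the transition state. In the product `CC(=O)O[C@H:8]1[O:3][N:5]=[C:9](C#N)[C:7]1(C)C` C7 is a carbon with four carbon neighbours.

The forecaster reasoned that the cyano group would pull electron density out of the three-atom partner and make C9 electrophilic. It reasoned that the acetoxy oxygen would push density onto C7, so that the orientation should pair a nucleophilic carbon with an electrophilic one. A good orbital match and a low barrier were therefore expected. Against this, the forecaster thought that the two methyl groups on C7 would hamper the approach of C9 and should add something to the barrier. For the reaction energy, the forecaster argued that two pi bonds would be traded for two sigma bonds and that the charge separation would vanish, so a strongly negative value was expected.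

To fix the convention: the level is ωB97M-V/def2-TZVP//B3LYP-D3(BJ)/def2-SVP in the gas phase and the energies are given in electronic energy, unless something else is named; a barrier is counted from the separated molecules. For this saddle point the calculation gives a barrier of 13.4 kcal/mol in electronic energy above the separated molecules at ωB97M-V/def2-TZVP//B3LYP-D3(BJ)/def2-SVP in the gas phase. The blind forecast of 10.5 kcal/mol for the barrier in electronic energy above the separated molecules at ωB97M-V/def2-TZVP//B3LYP-D3(BJ)/def2-SVP in the gas phase was 2.9 kcal/mol too low. The product side lies at a reaction energy in electronic energy between the separate, relaxed molecules of the two sides at ωB97M-V/def2-TZVP//B3LYP-D3(BJ)/def2-SVP in the gas phase that comes to -56.1 kcal/mol. On that quantity, the blind forecast of -47.0 kcal/mol for the reaction energy in electronic energy between the separate, relaxed molecules of the two sides at ωB97M-V/def2-TZVP//B3LYP-D3(BJ)/def2-SVP in the gas phase was 9.1 kcal/mol too high.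

The same saddle point carries other numbers once the kind of energy is changed. With the vibrational ground level included one finds a barrier of 13.5 kcal/mol in electronic energy with zero-point energy above the separated molecules at ωB97M-V/def2-TZVP//B3LYP-D3(BJ)/def2-SVP in the gas phase. The enthalpy of activation is the difference in enthalpy between the transition state and the starting molecules, the electronic energy being supplemented by zero-point and thermal terms. Here it is a barrier of 13.0 kcal/mol in enthalpy above the separated molecules at ωB97M-V/def2-TZVP//B3LYP-D3(BJ)/def2-SVP in the gas phase. The next kind of energy yields a barrier of 25.0 kcal/mol in free energy (harmonic, 1 atm) above the separated molecules at ωB97M-V/def2-TZVP//B3LYP-D3(BJ)/def2-SVP in the gas phase. Another treatment of the low modes leads to a barrier of 25.5 kcal/mol in free energy (low modes after Grimme, 1 atm) above the separated molecules at ωB97M-V/def2-TZVP//B3LYP-D3(BJ)/def2-SVP in the gas phase. Changing the standard state as well leaves a barrier of 23.6 kcal/mol in free energy (low modes after Grimme, 1 M) above the separated molecules at ωB97M-V/def2-TZVP//B3LYP-D3(BJ)/def2-SVP in the gas phase.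

Next come other levels on the same geometries: the barrier in electronic energy above the separated molecules in the gas phase, always with the saddle point and the minima on both sides as optimised at B3LYP-D3(BJ)/def2-SVP, comes to 9.5 kcal/mol at B3LYP-D3(BJ)/def2-SVP, 15.6 kcal/mol at B3LYP/6-31G(d), 10.4 kcal/mol at PBE0-D3(BJ)/def2-SVP, 15.8 kcal/mol at ωB97X-D/def2-TZVP and 13.4 kcal/mol at ωB97M-V/def2-TZVP. As for the shifts, set against B3LYP-D3(BJ)/def2-SVP, B3LYP/6-31G(d)//B3LYP-D3(BJ)/def2-SVP raises the barrier, counted from the separated molecules, by 6.0 kcal/mol, both in electronic energy in the gas phase. Likewise, set against B3LYP-D3(BJ)/def2-SVP, ωB97X-D/def2-TZVP//B3LYP-D3(BJ)/def2-SVP raises the barrier, counted from the separated molecules, by 6.3 kcal/mol, both in electronic energy in the gas phase. Finally the medium: going from the gas phase to the SMD (solvation model based on density) continuum model of acetonitrile at B3LYP-D3(BJ)/def2-SVP, in electronic energy, moves the barrier, counted from the separated molecules, by 0.4 kcal/mol, which counts as about the same, and going from the gas phase to the SMD (solvation model based on density) continuum model of toluene at B3LYP-D3(BJ)/def2-SVP, in electronic energy, raises the barrier, counted from the separated molecules, by 1.1 kcal/mol.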